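A: Which bonds change in this step, and what does its barrier come to?

B: Begin with the groups on the reacting atoms in this reaction: `COC(=O)O[C:9](=[CH2:8])[CH2:5][O:2][S@@:7](C)=O>>COC(=O)O[C:9]([CH2:8][S@:7](C)(=O)=[O:2])=[CH2:5]`. The step drawn here, read from left to right, is a [2,3] rearrangement of an allyl sulfinate to an allyl sulfone. In the reactant, C9 carries the oxygen of a methyl carbonate group and has two carbon neighbours: C8, a terminal methylene joined to C9 by a double bond, and C5, a methylene that bears O2. O2 links C5 to S7, and S7 carries a methyl group and another oxygen, drawn with a double bond. In the product, S7 is a sulfone sulfur bearing its methyl group, two doubly bonded oxygens and C8. C8-S7 forms and C5-O2 breaks in the same step. C9-C5 rises to a double bond, C8-C9 drops to a single bond, and O2-S7 rises to a double bond. At the saddle point, C8, C9, C5, O2 and S7 form a ring of five atoms. No structure was relaxed in a solvent model: each such model acts on the gas-phase geometries as they are; barriers are heights above the reactant at its lowest located minimum; the level is B3LYP-D3(BJ)/def2-SVP throughout, and the kind of energy is electronic. In the gas phase this step's barrier is 36.9 kcal/mol; in a conductor-like polarizable continuum model of acetonitrile it is 34.5 kcal/mol: a change of -2.4 kcal/mol. With 96 steps of this class counted, this change of medium moves the barrier by -3.2 kcal/mol in the median; -4.4 kcal/mol to -2.5 kcal/mol covers eight of ten steps; this step is one of the counted; it lies above that span. Turning to a further step of this class, to get the barrier in the conductor-like model of acetonitrile, take 3.2 kcal/mol off the one in the gas phase; the margin that goes with the estimate is 1.2 kcal/mol (so far does the span reach from its median); no error of a continuum model is in that margin, only the spread of the shift. Taking this step as the case, 36.9 kcal/mol less 3.2 kcal/mol is 33.7 kcal/mol, while the conductor-like model of acetonitrile gives 34.5 kcal/mol, and that leaves 0.8 kcal/mol, inside the margin; the barrier in the gas phase, left as it is, lies 2.4 kcal/mol from the value computed in the conductor-like model of acetonitrile; the margin goes by the span's longer side, so a step past the end that lies nearer the median may still be inside it.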